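The question is this: for the step `Cl[Si:4]Cl.CC(C)C[SiH:2](C)C>>CC(C)C[Si:2](C)(C)[SiH:4](Cl)Cl`, how high is the barrier at each of three levels of theory, and how far do those barriers differ from level to level?

Si4-Si2 and Si4-H2 have to be made, and Si2-H2 has to be broken. In `Cl[Si:4]Cl` the atom Si4 carries two chlorine atoms and nothing else. In `CC(C)C[SiH:2](C)C` the atom Si2 carries two methyl groups, an isobutyl group and H2. In `CC(C)C[Si:2](C)(C)[SiH:4](Cl)Cl` the atom Si4 holds both chlorine atoms, the former H2 and Si2, while Si2 keeps its three carbon groups.

The step drawn here, read from left to right, is an insertion of a silylene into the Si-H bond of a hydrosilane.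

The saddle point and the minima on both sides were optimised at B3LYP-D3(BJ)/def2-SVP, in gas phase. The other two levels, B3LYP-D3(BJ)/6-31G(d) and M06-2X/6-31G(d), are single points on those geometries. The first of them keeps the density functional of the geometry's own level and exchanges the basis set; the second exchanges the density functional as well. Three things are open. What does going to each single-point level do to the barrier? How high is the barrier then at each level? And what becomes of the reaction energy?

Energies are given in electronic energy at B3LYP-D3(BJ)/def2-SVP in the gas phase and a barrier is counted from the separated molecules, unless something else is named.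

The shifts come first, and the exchange of the basis set leads: set against B3LYP-D3(BJ)/def2-SVP, B3LYP-D3(BJ)/6-31G(d)//B3LYP-D3(BJ)/def2-SVP raises the barrier, counted from the separated molecules, by 1.5 kcal/mol; both barriers are in electronic energy in the gas phase. The level with the other density functional comes next: set against B3LYP-D3(BJ)/def2-SVP, M06-2X/6-31G(d)//B3LYP-D3(BJ)/def2-SVP raises the barrier, counted from the separated molecules, by 1.2 kcal/mol; both barriers are in electronic energy in the gas phase.

Now the barriers themselves, in the same order, with the geometry's own level at the head. The step has a 10.5 kcal/mol barrier in electronic energy above the separated molecules at B3LYP-D3(BJ)/def2-SVP in the gas phase. The first single point yields a 12.0 kcal/mol barrier in electronic energy above the separated molecules at B3LYP-D3(BJ)/6-31G(d)//B3LYP-D3(BJ)/def2-SVP in the gas phase. The second single point yields an 11.7 kcal/mol barrier in electronic energy above the separated molecules at M06-2X/6-31G(d)//B3LYP-D3(BJ)/def2-SVP in the gas phase.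

That leaves the energy of the whole step, from `Cl[Si]Cl` and `CC(C)C[SiH](C)C` to `CC(C)C[Si](C)(C)[SiH](Cl)Cl`, taken through the three levels in the same order. The geometry's own level yields a -38.4 kcal/mol reaction energy in electronic energy between the separate, relaxed molecules of the two sides at B3LYP-D3(BJ)/def2-SVP in the gas phase. The first single point yields a -37.5 kcal/mol reaction energy in electronic energy between the separate, relaxed molecules of the two sides at B3LYP-D3(BJ)/6-31G(d)//B3LYP-D3(BJ)/def2-SVP in the gas phase. The second single point yields a -36.9 kcal/mol reaction energy in electronic energy between the separate, relaxed molecules of the two sides at M06-2X/6-31G(d)//B3LYP-D3(BJ)/def2-SVP in the gas phase.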